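The question: which bonds have to be made and broken in the step `O=[C:9]=[CH:7]Cl.CC(C)[CH:3]=[C:8]=O>>CC(C)[C@H:3]1[C:9](=O)[C@H:7](Cl)[C:8]1=O`, what stands at the reacting atoms, and what barrier does the step have? As drawn, from left to right, this step is a [2+2] cycloaddition of two ketenes to a cyclobutane-1,3-dione. C7-C8 and C9-C3 are the two bonds to be made. No bond breaks as drawn: C7-C9 drops to a single bond, and C3-C8 drops to a single bond. In `O=[C:9]=[CH:7]Cl` the central ketene carbon is C9, double-bonded to oxygen and to C7, and C7 carries one hydrogen and one chlorine. In `CC(C)[CH:3]=[C:8]=O` the central ketene carbon is C8, double-bonded to oxygen and to C3, and C3 carries one hydrogen and an isopropyl group. Both molecules are drawn neutral, with no formal charge on any atom. Each reactant brings one adjacent pair of carbons: C7 and C9 from the chloro ketene, C3 and C8 from the isopropyl ketene. Each new bond joins the central carbon of one ketene to the substituted end carbon of the other: C8 of the isopropyl ketene meets C7 of the chloro ketene, and C9 of the chloro ketene meets C3 of the isopropyl ketene. As drawn, C8 and C9 each keep their double bond to oxygen. The product `CC(C)[C@H:3]1[C:9](=O)[C@H:7](Cl)[C:8]1=O` has a new four-membered carbon ring with two ketone carbons opposite each other; C7 now bears chlorine and hydrogen, C3 bears the isopropyl group and hydrogen, and the drawing specifies a configuration at both. Geometries from B3LYP-D3(BJ)/def2-SVP; on them electronic energies in the gas phase, barriers from the separated molecules. Between B3LYP-D3(BJ)/def2-SVP and B3LYP-D3(BJ)/def2-TZVP this step's barrier moves by +2.3 kcal/mol: from 17.3 kcal/mol to 19.6 kcal/mol. That move has a median of +3.0 kcal/mol in its class (99 steps computed alike) and runs from +1.7 kcal/mol to +4.0 kcal/mol in eight of ten: this step lies inside that span. Add the class's median to a barrier at B3LYP-D3(BJ)/def2-SVP: in eight of ten or more of these steps the sum lay within 1.3 kcal/mol of the barrier at B3LYP-D3(BJ)/def2-TZVP; on a next step of the class allow for as much. On this step itself 17.3 kcal/mol with the median added gives 20.3 kcal/mol, 0.7 kcal/mol from the 19.6 kcal/mol at B3LYP-D3(BJ)/def2-TZVP: within that allowance.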